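`C[C:6]#[N+:5][N-:9]/[C:3](C)=[N:1]/c1cc(F)cc(F)c1`

A: The bond to be made is C6-N1, and the drawing marks none to be broken: `C[C:6]#[N+:5][N-:9]/[C:3](C)=[N:1]/c1cc(F)cc(F)c1>>C[c:6]1[n:5][n:9][c:3](C)[n:1]1-c1cc(F)cc(F)c1`.

B: Walk me along the chain on the left, atom by atom.

A: C6 carries a methyl group and a triple bond to N5. N5 has the formal plus charge, and its neighbour N9 has the formal minus charge. N9 has a single bond to C3. C3 carries the second methyl group and a double bond to N1, and N1 carries the difluorophenyl ring.

B: Then the two ends of that chain are C6 and N1.

A: Yes, and joining them closes the ring. The step drawn here, read from left to right, is a ring closure of an N-imidoyl nitrile imine to a 4H-1,2,4-triazole.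

B: Now the right-hand side.

A: The product has a five-membered ring of two carbons and three nitrogens, with a methyl group on each carbon and the difluorophenyl ring on the nitrogen between them. The ring atoms in order are C6, N5, N9, C3 and N1. The product carries no formal charges.

B: Other bonds change in the drawing as well.

A: N9-C3 rises to a double bond, and C3-N1 drops to a single bond. C6-N5 is drawn triple on the left and double on the right.

B: State the terms for the numbers.

A: The level is B3LYP-D3(BJ)/def2-SVP in the gas phase and the energies are given in electronic energy, unless something else is named; a barrier is counted from the minimum at the reactant end of the path. The bond orders are of Wiberg's kind, in the IAO basis.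

B: Take C6 and N1. How far apart are they, and at what energy?

A: At 1% of the stretch of the path in which the bonds change the electronic energy at B3LYP-D3(BJ)/def2-SVP in the gas phase is 5.1 kcal/mol above the minimum at the reactant end of the path, with C6-N1 at 2.59 Å (bond order 0.11).

B: Where does the transition state lie?

A: The transition state comes at 14% of the stretch of the path in which the bonds change.

B: How high is the barrier?

A: The calculation finds a barrier of 5.4 kcal/mol in electronic energy above the minimum at the reactant end of the path at B3LYP-D3(BJ)/def2-SVP in the gas phase. Beside it stands a barrier of 4.4 kcal/mol in electronic energy above the minimum at the reactant end of the path at ωB97M-V/def2-TZVP//B3LYP-D3(BJ)/def2-SVP in the gas phase.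

B: How far has the bond change come at the transition state?

A: Judged by how far the bond change has come at the transition state, 11% (under 40% early, over 60% late), the transition state is early; the per cent of the stretch says where it lies on the way, which is another measure. The path has a single stage.

B: At what point of the stretch is C6-N1 half changed?

A: C6-N1 is half changed at 55% of the stretch of the path in which the bonds change.

B: And C6-N1 towards the close of that stretch?

A: At 96% of the stretch of the path in which the bonds change the electronic energy at B3LYP-D3(BJ)/def2-SVP in the gas phase is 30.3 kcal/mol below the minimum at the reactant end of the path, with C6-N1 at 1.50 Å (bond order 1.08). The point at 96% of that stretch is not the path's end: its energy stands 18.7 kcal/mol above the minimum at the product end of the path. The step comes out with a -49.0 kcal/mol reaction energy in electronic energy between the minima at the two ends of the path at B3LYP-D3(BJ)/def2-SVP in the gas phase.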